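The bonds to make in `F[C:8]([CH:5]=[CH2:1])=[CH2:9].CC[CH:2]=[S:4]>>CC[C@@H:2]1[CH2:9][C:8](F)=[CH:5][CH2:1][S:4]1` are C9-C2 and C1-S4. As drawn, from left to right, this step is a hetero-Diels-Alder reaction of a diene with a thiocarbonyl compound. The diene is `[CH2:1]=[CH:5][C:8](=[CH2:9])F`, a four-carbon chain C9, C8, C5, C1 with a double bond at each end and a fluorine on the inner carbon C8. Its methylene ends, C9 and C1, are the carbons that take up the new bonds. The thiocarbonyl partner is `CC[CH:2]=[S:4]`, whose C2 carries an ethyl group and one hydrogen and is double-bonded to the sulfur S4. C2-S4 drops to a single bond. C9-C8 and C5-C1 each drop to a single bond, and C8-C5 rises to a double bond. The product `CC[C@@H:2]1[CH2:9][C:8](F)=[CH:5][CH2:1][S:4]1` has a new six-membered ring of one sulfur and five carbons, in which C9 and C1 are methylene groups, C2 is a stereocentre bearing ethyl and hydrogen, and S4 is joined to two carbons. Both barriers are electronic energies in the gas phase, counted from the separated molecules, on geometries from B3LYP-D3(BJ)/def2-SVP. This step's numbers are for its exo transition state. The barrier of this step: 4.7 kcal/mol at B3LYP-D3(BJ)/def2-SVP; 7.3 kcal/mol at B3LYP-D3(BJ)/def2-TZVP; the move, +2.6 kcal/mol. In its class the 148 steps computed alike have a median move of +3.6 kcal/mol; eight of ten moves range from +2.6 kcal/mol to +4.5 kcal/mol: this step lies at the lower edge of that span. Take what B3LYP-D3(BJ)/def2-SVP gives for the barrier of a next step computed alike, add the class's median, and the result estimates the B3LYP-D3(BJ)/def2-TZVP barrier within an allowance of 1.0 kcal/mol: the sum lay that near in eight of ten or more of the steps counted. Left as it stands, this step's 4.7 kcal/mol at B3LYP-D3(BJ)/def2-SVP lies 2.6 kcal/mol from its barrier at B3LYP-D3(BJ)/def2-TZVP; the sum with the median, 8.3 kcal/mol, is 1.0 kcal/mol off, within the allowance. This step does not belong to the 148 steps counted.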